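Here is the step as drawn, and we begin with what sits on each sulfur: `C[S:3]C.C[S@+:2](CC1CC1)[CH3:7]>>C[S+:3](C)[CH3:7].C[S:2]CC1CC1`. On the left, S2 carries the formal positive charge. Three groups sit on it: the methyl group C7, a second methyl group and a cyclopropylmethyl group. That last group holds a ring of three carbons. S3 is neutral and carries two methyl groups. On the right, S3 carries the positive charge and three methyl groups, C7 among them, while S2 is neutral and keeps its methyl and cyclopropylmethyl groups. So S3-C7 forms and C7-S2 breaks. As drawn, from left to right, this step is a bimolecular transfer of an alkyl group from an onium salt to a sulfide.

Now we want one number on the board for the climb between these two sides. How high is the saddle point? Which kind of energy do we mean when we say "the barrier", and from which starting point do we count it? Let us fix a convention before we write anything down: the level is ωB97M-V/def2-TZVP//B3LYP-D3(BJ)/ma-def2-SVP (with p functions on hydrogen) in a conductor-like polarizable continuum model of acetonitrile, the energies are given in electronic energy and a barrier is counted from the separated molecules, unless something else is named; the geometries were optimised in that medium too.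

On that footing, the calculation gives a barrier that comes to 25.5 kcal/mol above the separated molecules, in electronic energy at ωB97M-V/def2-TZVP//B3LYP-D3(BJ)/ma-def2-SVP (with p functions on hydrogen) in a conductor-like polarizable continuum model of acetonitrile. Now we walk through the kinds of energy, one at a time, and keep the same saddle point in view. Next to that entry we write a barrier that comes to 25.2 kcal/mol above the separated molecules, in electronic energy with zero-point energy at ωB97M-V/def2-TZVP//B3LYP-D3(BJ)/ma-def2-SVP (with p functions on hydrogen) in a conductor-like polarizable continuum model of acetonitrile. Then comes a barrier that comes to 25.7 kcal/mol above the separated molecules, in enthalpy at ωB97M-V/def2-TZVP//B3LYP-D3(BJ)/ma-def2-SVP (with p functions on hydrogen) in a conductor-like polarizable continuum model of acetonitrile. The computed entry after that is a barrier that comes to 34.4 kcal/mol above the separated molecules, in free energy (harmonic, 1 atm) at ωB97M-V/def2-TZVP//B3LYP-D3(BJ)/ma-def2-SVP (with p functions on hydrogen) in a conductor-like polarizable continuum model of acetonitrile.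

The low modes need a word. The treatment after Grimme gives each vibration an entropy between that of a harmonic oscillator and that of a free rotor, closer to the rotor the softer the vibration is, and it leaves zero-point energy and enthalpy harmonic. With that treatment, the board now shows a barrier that comes to 36.2 kcal/mol above the separated molecules, in free energy (low modes after Grimme, 1 atm) at ωB97M-V/def2-TZVP//B3LYP-D3(BJ)/ma-def2-SVP (with p functions on hydrogen) in a conductor-like polarizable continuum model of acetonitrile.

What does the standard state do to these two free energies? For the harmonic treatment we write a barrier that comes to 32.5 kcal/mol above the separated molecules, in free energy (harmonic, 1 M) at ωB97M-V/def2-TZVP//B3LYP-D3(BJ)/ma-def2-SVP (with p functions on hydrogen) in a conductor-like polarizable continuum model of acetonitrile. For the low modes after Grimme we write a barrier that comes to 34.3 kcal/mol above the separated molecules, in free energy (low modes after Grimme, 1 M) at ωB97M-V/def2-TZVP//B3LYP-D3(BJ)/ma-def2-SVP (with p functions on hydrogen) in a conductor-like polarizable continuum model of acetonitrile.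

Where does the count begin? The two molecules can stand apart, or they can sit together in a complex. Taking the complex as our zero, we write a barrier that comes to 27.2 kcal/mol above the complex of the two partners, in electronic energy at ωB97M-V/def2-TZVP//B3LYP-D3(BJ)/ma-def2-SVP (with p functions on hydrogen) in a conductor-like polarizable continuum model of acetonitrile. In the free energy with low modes after Grimme, the calculation has a barrier that comes to 27.0 kcal/mol above the complex of the two partners, in free energy (low modes after Grimme, 1 atm) at ωB97M-V/def2-TZVP//B3LYP-D3(BJ)/ma-def2-SVP (with p functions on hydrogen) in a conductor-like polarizable continuum model of acetonitrile.

How far apart do the two zeros lie? Counted from the complex of the two partners the barrier in electronic energy at B3LYP-D3(BJ)/ma-def2-SVP (with p functions on hydrogen) in a conductor-like polarizable continuum model of acetonitrile is 2.5 kcal/mol higher than counted from the separated molecules. The depth of the complex is no sharp number here: in a double-zeta basis close partners borrow each other's basis functions, and that lowers both the complex and the transition state by a few kcal/mol against the separated molecules.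

Where does the step lead? We find a reaction energy of 0.6 kcal/mol between the minima at the two ends of the path, in electronic energy at B3LYP-D3(BJ)/ma-def2-SVP (with p functions on hydrogen) in a conductor-like polarizable continuum model of acetonitrile. We close on a reaction energy of -0.1 kcal/mol between the minima at the two ends of the path, in electronic energy at ωB97M-V/def2-TZVP//B3LYP-D3(BJ)/ma-def2-SVP (with p functions on hydrogen) in a conductor-like polarizable continuum model of acetonitrile.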